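Which bonds change here? Take the step as drawn: `Cc1nn2c(CC[C:5](c3nc4ccccc4[nH:7]3)=[O:4])nnc2s1.[IrH+:1]<-1<-2<-3<-45(<-[cH]6[cH]4[cH]3[cH]1[cH-]62)<-[NH:3](C)CC[O:6]5>>Cc1nn2c(CC[C@H:5](c3nc4ccccc4[nH:7]3)[OH:4])nnc2s1.[Ir+:1]<-1<-2<-3<-45([O:6]CC[N:3]5C)<-[cH]5[cH]4[cH]1[cH-]3[cH]52`. By the drawing, C5-H1 and O4-H3 form while Ir1-H1 and N3-H3 break. The drawing shows a transfer of two hydrogens, one from iridium and one from nitrogen, to a carbonyl group. In the starting complex Ir1 bears cyclopentadienyl and an amino alkoxide; the metal also holds H1, the ligand oxygen O6 and the ligand nitrogen N3, which carries H3. The source of geometries and energies is OrbMol v2, a neural network potential. On the partner, C5 carries the carbonyl oxygen O4, a fused aromatic ring system whose ring nitrogen holds H7, and a chain leading to a second fused ring system. The whole is neutral, as the charges drawn on the metal and on its ring cancel. At the start and at the end the two molecules make up one complex.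

The forecaster saw the drawing, the kind of step, the method and a note on the starting form, but no number. The forecaster read the hydride on Ir1 as rich in electrons, with the ring ligand and the anionic oxygen O6 pushing density onto the metal, and it took N3-H3 as a mild acid able to reach O4 in one concerted outer-sphere move. It judged the carbonyl at C5 activated by the electron-poor fused ring, and it let H7 reach O6 to steady both the start and the saddle point. With a weak attractive contact between the aromatic ring and the ring ligand, and little steric cost from the chain, it settled on a low barrier from a start that already held the carbonyl in place. It then weighed the loss of a strong metal-hydride bond against donation from N3 and O6, the new alcohol returning to N3, and the new carbon-hydrogen and oxygen-hydrogen bonds, and it called the step mildly uphill. For so reactive a hydride it placed the saddle point with hydride transfer well advanced yet unfinished, and with Ir1-H1 only mildly stretched.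

Here is what came out. Just this one step of the cycle was calculated. The aromatic ring on C5 faces the ring ligand of Ir1, and the opposite arrangement was not computed. OrbMol v2 approximates ωB97M-V/def2-TZVPD; a small network trained at that level on like steps corrected its electronic energies. Zero-point energy is missing from the electronic energies, while a hydrogen moves in this step. Values are gas-phase electronic energy, counted from the first minimum. Crossing the saddle point takes an activation barrier of 20.4 kcal/mol. The barrier starts from a single arrangement and conformer of the partners, and a lower one is not ruled out. On the barrier the forecaster said 9.0 kcal/mol, which is 11.4 kcal/mol too low. Counted from the start, the final form is 1.1 kcal/mol lower; the guess of 4.0 kcal/mol for the end minus the start turned out 5.1 kcal/mol too high. That leaves a return barrier of 21.5 kcal/mol.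

Now the lengths. The hydride still bridges metal and carbon at the transition state, nearer to carbon, while the proton is on the move. Ir1-H1 is 1.59 Å at the start and 1.99 Å in the transition state; the guess of 1.72 Å for Ir1-H1 at the saddle point lay 0.27 Å too short. C5-H1 goes from 1.23 Å at the transition state to 1.10 Å at the end; the guess of 1.60 Å for C5-H1 at the transition state ended up 0.37 Å too long. N3-H3 is 1.02 Å at the start and 1.09 Å in the transition structure, and at the end O4-H3 stands at 0.98 Å. The saddle-point length of O4-H3 is left out, as the method fixes it less well. The angle N3-H3-O4 is 168° in the transition structure. At the saddle point O4-C5 comes to 1.31 Å; it is 1.21 Å at the start and 1.42 Å at the end. Ir1-N3 goes from 2.14 Å at the start to 2.10 Å at the saddle and to 1.96 Å at the end, and Ir1-O6 is 2.05 Å at the start, 1.98 Å in the transition state and 1.98 Å at the end. The distance H7···O6 passes from 6.1 Å through 5.9 Å at the transition state to 2.1 Å. The guess that H7 would reach O6 at the start and at the saddle point did not hold in the arrangement computed.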